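Student: Here is a step, `C[N:7](C)[C:9](C)(N)[CH2:3][NH2:4]>>C[N:7](C)[CH2:3][C:9](C)(N)[NH2:4]`; how high is its barrier, and what does its transition state look like?

Tutor: The forecaster thought of a concerted exchange across the carbon-carbon bond, with N4 moving from C3 to C9 and N7 moving from C9 to C3. Both nitrogens would bridge the two carbons at once, in a ring of four atoms. The forecaster reasoned that two strong carbon-nitrogen bonds would have to stretch together with scant compensation. It expected some relief from the nitrogen lone pairs and from the second amino group on C9. The forecaster guessed a barrier from that stretching cost, eased by this relief. It reasoned that two nitrogens on C9 at both ends of the step would put reactant and product close in energy. With that balance and a symmetric bridging motion, the forecaster expected a central transition state. It also expected C9-N4 and C3-N4 to reach nearly equal lengths there.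

Now look at the drawn structures again. In the reactant, C9 carries a methyl group, a primary amino group and the dimethylamino group, and C3 is a methylene carbon bearing N4. In the product, C3 carries the dimethylamino group, and C9 holds two primary amino groups. C9-N4 and C3-N7 form, and C9-N7 and C3-N4 break.

The breaking pair has a C9-N7 distance of 1.49 Å at the reactant end of the path and a C3-N4 distance of 1.45 Å. The saddle point in the calculation has a single imaginary frequency of 798i cm-1. At N4 the optimised structure has a C9-N4 distance of 2.18 Å at the transition state. The forecast of 2.05 Å for C9-N4 is 0.13 Å shorter than the calculated value and counts as a hit. The partner bond at N4 comes out with a C3-N4 distance of 2.00 Å. The forecast of 2.05 Å for C3-N4 is 0.05 Å longer than the calculated value and counts as a hit. On the N7 side the same structure has a C3-N7 distance of 2.01 Å and a C9-N7 distance of 2.43 Å. The two new bonds end with a C9-N4 distance of 1.48 Å at the product end of the path and a C3-N7 distance of 1.44 Å.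

Lengths are one measure, and bond orders are another. By bond order is meant the Wiberg bond order in the IAO basis, by charge the IAO charge, at B3LYP-D3(BJ)/def2-SVP. The forming pair carries a bond order of 0.18 for C9-N4 at the transition state and a bond order of 0.36 for C3-N7. The breaking pair shows a bond order of 0.16 for C9-N7 and a bond order of 0.46 for C3-N4. Set against the whole change of each bond, C9-N4 stands at 18% of its change in bond order, and C3-N7 stands at 35% of its change in bond order. For the breaking pair, C9-N7 stands at 86% of its change in bond order, and C3-N4 stands at 57% of its change in bond order. On average the four forming and breaking bonds stand at 49% of their change in bond order.

Turning to the look of the transition state, the blind forecast that the transition state would be central holds: the saddle point is central. The path runs in one stage, and along the path C9-N7 changes before C9-N4. Along the path C9-N7 changes before C3-N7. In the motion across the saddle point, the two bonds at C3 stand out by their labels in the next two figures. Of the stretching of the four forming and breaking bonds in the imaginary mode, C3-N4 makes up 49%. Of the stretching of the four forming and breaking bonds in the imaginary mode, C3-N7 makes up 39%.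

The charges on the two nitrogens come next. The calculation assigns -0.27 e on N7 at the reactant end of the path and -0.43 e on N7 at the transition state. For the other nitrogen there are -0.56 e on N4 at the reactant end of the path and -0.73 e on N4 at the transition state.

That leaves the energies you asked about. For these, unless something else is named, an energy here is an electronic energy at ωB97M-V/def2-TZVP on geometries from B3LYP-D3(BJ)/def2-SVP in the gas phase, and a barrier is counted from the minimum at the reactant end of the path. The balance of the step comes to a reaction energy of 0.8 kcal/mol in electronic energy between the minima at the two ends of the path at ωB97M-V/def2-TZVP//B3LYP-D3(BJ)/def2-SVP in the gas phase. The height of the step in the calculation is a barrier of 99.2 kcal/mol in electronic energy above the minimum at the reactant end of the path at ωB97M-V/def2-TZVP//B3LYP-D3(BJ)/def2-SVP in the gas phase. The blind forecast of 58.0 kcal/mol for the barrier in electronic energy above the minimum at the reactant end of the path at ωB97M-V/def2-TZVP//B3LYP-D3(BJ)/def2-SVP in the gas phase lies 41.2 kcal/mol under the calculated value.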